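`N#Cc1ccc([C:2]#[N+:4][N-:5][C:1](c2ccccc2)=[O:8])cc1`

In the reactant as drawn, C2 bears a benzene ring with a cyano group para to it, and C1 is the carbonyl carbon of a benzoyl group whose oxygen is O8. The reaction as drawn is `N#Cc1ccc([C:2]#[N+:4][N-:5][C:1](c2ccccc2)=[O:8])cc1>>N#Cc1ccc(-[c:2]2[n:4][n:5][c:1](-c3ccccc3)[o:8]2)cc1`. The step drawn here, read from left to right, is a ring closure of an N-acyl nitrile imine to a 1,3,4-oxadiazole.

The reactant is an open chain in which C2 and N4 share a triple bond, N4 carries a formal positive charge, N5 carries a formal negative charge, and C1 and O8 share a double bond. N5 is joined to C1 by a single bond. Neither C2 nor O8 bears a hydrogen atom, and the two reacting atoms stand at opposite ends of the chain. The product is a neutral isomer of the reactant, a five-membered ring of C2, N4, N5, C1 and O8 with an aryl substituent on each of its two carbon atoms. The one new bond is C2-O8, which closes the ring, and the drawing shows no bond that breaks outright. With the product written in localised bonds, three further bonds differ between the two sides. C2-N4 is reduced from a triple to a double bond. N5-C1 rises to a double bond. C1-O8 drops to a single bond. The formal charges on N4 and N5 are absent from the product.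

Each reaction energy is the difference between the reactant and the product, each at its lowest located minimum: what the product side has, less what the reactant side has; throughout this class one molecule becomes another; energies, geometries and harmonic frequencies alike come from B3LYP-D3(BJ)/def2-SVP, gas phase; each species counts as an ideal gas at 1 atm, 298.15 K. A correction of +3.6 kcal/mol leads from this step's reaction energy of -33.1 kcal/mol in electronic energy to -29.5 kcal/mol in free energy. The correction splits into +0.8 kcal/mol from zero-point energy and thermal enthalpy and +2.8 kcal/mol from the entropy term. For the 14,077 computed steps of whatever class in which one molecule becomes another, the largest with 26 non-hydrogen atoms, 0.0 kcal/mol is the median correction, and from -1.7 kcal/mol to +2.8 kcal/mol lie four in five; so a step of no known class is estimated by its electronic reaction energy unchanged, with 2.8 kcal/mol as the margin. Counting this class alone, 134 steps give a median correction of +3.7 kcal/mol, four in five between +3.3 kcal/mol and +4.4 kcal/mol; this step's own correction lies inside that range. Knowing the class sharpens the estimate: add 3.7 kcal/mol to the electronic reaction energy of a further step to reach the one in free energy, margin 0.7 kcal/mol, that range's farthest reach from its median; the margins told here describe the correction's spread, not the reaction energy's accuracy. On this step the coarser rule adds nothing: -33.1 kcal/mol against -29.5 kcal/mol computed, 3.6 kcal/mol apart, outside the coarser rule's margin of 2.8 kcal/mol. With the class's median instead, -33.1 kcal/mol plus 3.7 kcal/mol makes -29.4 kcal/mol, 0.1 kcal/mol away from the computed -29.5 kcal/mol, inside the class's margin of 0.7 kcal/mol; here the class's rule comes nearer. With the geometries unchanged, a better level, ωB97M-V/def2-TZVP, gives this step an electronic reaction energy of -42.3 kcal/mol.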